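Start with what you can read off the drawing: one end of a triple bond carries a methyl group and the other end a lone hydrogen, while a sulfur atom bearing a hydroxyl group sits on an aromatic ring, with a methoxy group para to that sulfur. Written out with its labels, the step is `C[C:3]#[CH:9].COc1ccc([S:8][OH:6])cc1>>COc1ccc([S@@:8](/[CH:9]=[CH:3]/C)=[O:6])cc1`.

The step drawn here, read from left to right, is a syn addition of a sulfenic acid to an alkyne over five centres, giving the vinyl sulfoxide.

What stands on each side? On the left you have two molecules, the alkyne `C#CC` and the sulfenic acid `COc1ccc(SO)cc1`. On the right you have one, the vinyl sulfoxide `C/C=C/[S@@](=O)c1ccc(OC)cc1`. Count the atoms and you will find that every atom on the left reappears on the right.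

Which bonds are new? Two bonds form, C3-H6 and C9-S8. Which bond is gone? O6-H6 breaks. Where does each new bond land? S8 is attached at C9, the carbon with the lone hydrogen, and H6 arrives at C3, the carbon with the methyl group.

What happens to the carbon-carbon link? C3-C9 is drawn triple on the left and double on the right. The sulfur-oxygen link changes in the drawing as well, from single to double. On the right, the methyl group and S8 are drawn on opposite sides of the double bond, and S8 is drawn as a stereocentre with one specified configuration.

A single level serves throughout, B3LYP-D3(BJ)/def2-SVP in the gas phase, for geometries and harmonic frequencies too; the class is one in which two molecules become one; both reaction energies are differences between the separate, relaxed molecules of the two sides, product side less reactant side; 298.15 K, every species an ideal gas at 1 atm.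

This step's reaction energy is -24.3 kcal/mol in electronic energy and -10.0 kcal/mol in free energy: a correction of +14.3 kcal/mol.

Two molecules end as one, so free motion has turned into vibration: the entropy term alone comes to +12.1 kcal/mol; beside the entropy term stands +2.2 kcal/mol of zero-point energy and thermal enthalpy.

Over all 22,021 computed steps in which two molecules become one, whatever their class, none larger than 28 non-hydrogen atoms, the median of the corrections is +18.1 kcal/mol and four in five fall between +16.1 kcal/mol and +19.7 kcal/mol; without a class to go by, the estimate is the electronic reaction energy plus 18.1 kcal/mol, give or take 2.0 kcal/mol. The margin is too narrow for some kinds of joining, though, whose correction is only about 15 kcal/mol.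

The 289 steps counted for this class have their median correction at +15.2 kcal/mol, and four in five of the corrections lie between +14.0 kcal/mol and +16.5 kcal/mol; this step's own correction lies inside that range.

Knowing the class sharpens the estimate: add 15.2 kcal/mol to the electronic reaction energy of a further step to reach the one in free energy, margin 1.3 kcal/mol (how far that range reaches from its median); it is the correction's spread that the margin measures: how accurate the reaction energy is at this level is another matter.

The coarser rule, worked on this step, gives -6.2 kcal/mol where the calculation has -10.0 kcal/mol: 3.8 kcal/mol apart, outside the coarser rule's margin of 2.0 kcal/mol.

The class's rule on this step: -24.3 kcal/mol plus 15.2 kcal/mol gives -9.1 kcal/mol, 0.9 kcal/mol from the computed -10.0 kcal/mol, inside the class's margin of 1.3 kcal/mol; of the two the class's rule lands nearer.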